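`CC(=O)[C@@H:9]1[CH2:2][C:4](c2ccccc2)=[N:7]1>>CC(=O)/[CH:9]=[N:7]\[C:4](c1ccccc1)=[CH2:2]` is the acetyl member, and `c1ccc([C:4]2=[N:7][C@H:9](C3CC3)[CH2:2]2)cc1>>c1ccc([C:4](/[N:7]=[CH:9]\C2CC2)=[CH2:2])cc1` is the cyclopropyl member. Taken from left to right as drawn, the one reaction is a four-electron ring opening of a 1-azetine and so is the other.

Between the two structures a single thing changes: the group on C9, which is acetyl in the acetyl member and cyclopropyl in the cyclopropyl member. On the left-hand side of each reaction stands a four-membered ring of three carbons and one nitrogen, with a phenyl group on one ring carbon. Round that ring the atoms run C9, C2, C4, N7, with the ring double bond between C4 and N7. On the right-hand side stands an open chain with a methylene end, its atoms in the row C2, C4, N7, C9. For both members, C2-C9 breaks and the ring is gone. C2-C4 rises to a double bond, N7-C9 rises to a double bond, and C4-N7 drops to a single bond. The changed group sits directly on C9, an atom whose bonds change, on both sides of each reaction. On the left C9 is a ring atom between N7 and C2; on the right it is the chain end, carrying one hydrogen. In the acetyl member the atom attached to C9 is the carbonyl carbon, and the carbonyl oxygen stands two bonds from C9. In the cyclopropyl member the attached atom is a ring carbon of the cyclopropyl group.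

One definition serves both members: right-hand side less left-hand side, taken between the reactant and the product, each at its lowest located minimum; the structures of reactants and products were optimised once, in the gas phase, and both media use them; a difference of 1.0 kcal/mol or less is too close to call; above that, the lower reaction energy is the more negative or less positive one; only the medium changes; the reaction energies stay electronic and at B3LYP-D3(BJ)/def2-SVP. The reaction energies in the gas phase are 1.5 kcal/mol (the acetyl member) and -4.6 kcal/mol (the cyclopropyl member): the cyclopropyl member is lower in reaction energy by 6.1 kcal/mol. The acetyl member's reaction energy in a conductor-like polarizable continuum model of toluene amounts to 2.1 kcal/mol, the cyclopropyl member's to -4.2 kcal/mol, so that the cyclopropyl member lies 6.3 kcal/mol lower. The cyclopropyl member's reaction energy less the acetyl member's equals the energy of an exchange on paper, in which the cyclopropyl member's reaction runs forwards and the acetyl member's backwards. The acetyl member's reaction energy shifts by +0.6 kcal/mol between the gas phase and the conductor-like model of toluene; the cyclopropyl member's shifts by +0.4 kcal/mol; the difference was -6.1 kcal/mol and becomes -6.3 kcal/mol: a change of 0.2 kcal/mol. Within the class (313 counted pairs from 264 reactions), the median shift of a reaction energy is 0.5 kcal/mol in size, the median change of a difference 0.2 kcal/mol; eight in ten differences change by 0.5 kcal/mol or less; ranking is possible in the gas phase for 232 pairs: in the conductor-like model of toluene the ranking comes out the same in 225, opposite in none, too close to call in 7; this pair was itself counted. Given a further pair from this class, the difference in the conductor-like model of toluene can be put equal to the one in the gas phase, a rule that is off by 0.5 kcal/mol or less eight times out of ten; of the 232 ranked pairs the ranking survives in 225; the 0.2 kcal/mol of a difference compares with 0.5 kcal/mol for a reaction energy on its own: at least double; agreement between the two settings is counted; the accuracy of the continuum model is a separate matter. In this pair the difference changes by 0.2 kcal/mol, within the rule's 0.5 kcal/mol; the cyclopropyl member stays the lower member, in the gas phase and in the conductor-like model of toluene.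

How often such an estimate holds was counted on some computed cases of the class; for further cases it may hold less often.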